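Question: for the ring-forming addition of the diene `[CH2:9]=[CH:4]/[CH:5]=[CH:3]/C(F)(F)F` to the alkene `[CH2:8]=[C:6](Br)C=O`, how does the barrier of one located saddle point differ from level to level?

Answer. Begin with the structures as drawn. In the diene, C3 carries the trifluoromethyl group and C9 is an unsubstituted methylene end; C5 and C4 lie between them. In the alkene, C6 carries both the bromine atom and the aldehyde group, and C8 is a methylene end. The labelled reaction is `FC(F)(F)/[CH:3]=[CH:5]/[CH:4]=[CH2:9].O=C[C:6](Br)=[CH2:8]>>O=C[C@@:6]1(Br)[C@@H:3](C(F)(F)F)[CH:5]=[CH:4][CH2:9][CH2:8]1`. Two bonds form: C9-C8 forms between the two methylene ends, and C3-C6 forms between the two substituted carbons. C4-C5 rises to a double bond. C9-C4 drops to a single bond, C5-C3 drops to a single bond, and C8-C6 drops to a single bond. The product `O=C[C@]1(Br)CCC=C[C@@H]1C(F)(F)F` is a cyclohexene in which the carbon with bromine and aldehyde stands next to the carbon with the trifluoromethyl group.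

At the saddle point the reacting atoms form a ring of six atoms, with the diene s-cis and the approach endo. The saddle point and the minima on both sides were optimised at B3LYP-D3(BJ)/def2-SVP in the gas phase; all other levels are single points on these structures.

How high is the barrier, and what does the step release? A word on convention: unless something else is named, an energy here is an electronic energy at B3LYP-D3(BJ)/def2-SVP in the gas phase, and a barrier is counted from the separated molecules. The optimisation yields a barrier in electronic energy above the separated molecules at B3LYP-D3(BJ)/def2-SVP in the gas phase that comes to 7.8 kcal/mol. Beside it stands a reaction energy of -46.6 kcal/mol in electronic energy between the separate, relaxed molecules of the two sides at B3LYP-D3(BJ)/def2-SVP in the gas phase.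

What do the other levels give? Take the one without the dispersion term: set against B3LYP-D3(BJ)/def2-SVP, B3LYP/6-31G(d)//B3LYP-D3(BJ)/def2-SVP raises the barrier, counted from the separated molecules, by 10.2 kcal/mol, both in electronic energy in the gas phase. Its single points come with a reaction energy of -34.8 kcal/mol in electronic energy between the separate, relaxed molecules of the two sides at B3LYP/6-31G(d)//B3LYP-D3(BJ)/def2-SVP in the gas phase.

Next, the geometry's own functional with the triple-zeta basis set: set against B3LYP-D3(BJ)/def2-SVP, B3LYP-D3(BJ)/def2-TZVP//B3LYP-D3(BJ)/def2-SVP raises the barrier, counted from the separated molecules, by 5.4 kcal/mol, both in electronic energy in the gas phase. The reaction has a reaction energy of -36.3 kcal/mol in electronic energy between the separate, relaxed molecules of the two sides at B3LYP-D3(BJ)/def2-TZVP//B3LYP-D3(BJ)/def2-SVP in the gas phase.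

Two levels remain. For one of them, set against B3LYP-D3(BJ)/def2-SVP, ωB97X-D/def2-TZVP//B3LYP-D3(BJ)/def2-SVP raises the barrier, counted from the separated molecules, by 9.1 kcal/mol, both in electronic energy in the gas phase. For the other, set against B3LYP-D3(BJ)/def2-SVP, ωB97M-V/def2-TZVP//B3LYP-D3(BJ)/def2-SVP raises the barrier, counted from the separated molecules, by 9.2 kcal/mol, both in electronic energy in the gas phase.

Side by side: keeping the structures of the saddle point and of the minima on both sides as B3LYP-D3(BJ)/def2-SVP gave them, the barrier in electronic energy above the separated molecules in the gas phase is 7.8 kcal/mol at B3LYP-D3(BJ)/def2-SVP, 18.0 kcal/mol at B3LYP/6-31G(d), 13.2 kcal/mol at B3LYP-D3(BJ)/def2-TZVP, 17.0 kcal/mol at ωB97M-V/def2-TZVP and 16.9 kcal/mol at ωB97X-D/def2-TZVP. Outside that comparison, ωB97M-V/def2-TZVP, which benchmarks usually find more accurate, gives this step a reaction energy of -46.2 kcal/mol on the same geometries.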